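`C[N:3]1[C:6](=[O:8])[C:7](=[O:4])[CH:1]=[C:9]1c1ccc(F)cc1`

Start from the bonds N3-C6 and C6-C7 in the reaction as drawn: `C[N:3]1[C:6](=[O:8])[C:7](=[O:4])[CH:1]=[C:9]1c1ccc(F)cc1>>C/[N:3]=[C:9](\c1ccc(F)cc1)[CH:1]=[C:7]=[O:4].[C-:6]#[O+:8]`. The step drawn here, read from left to right, is a loss of carbon monoxide from a pyrrole-2,3-dione to an imidoylketene. Left side: one molecule, `C[N:3]1[C:6](=[O:8])[C:7](=[O:4])[CH:1]=[C:9]1c1ccc(F)cc1`, with a five-membered ring made of N3, C6, C7, C1 and C9. C6 is the amide carbonyl carbon, with O8 on it, and C7 is the ketone carbonyl carbon right next door, with O4 on it. N3 carries a methyl group, C1 a single hydrogen, and C9 a phenyl ring with fluorine para to the point of attachment. Right side: two molecules, the open-chain `C/[N:3]=[C:9](/[CH:1]=[C:7]=[O:4])c1ccc(F)cc1` and carbon monoxide, `[C-:6]#[O+:8]`. N3-C6 breaks and C6-C7 breaks, and those are the two bonds lost. Both sit at C6, which departs with O8 as the small molecule, so the five-membered ring is gone. The drawing shows a new bond between no pair of atoms that were apart on the left. What is new on the right is extra bonding between atoms already joined. C6-O8 rises to a triple bond, drawn with a formal minus charge on C6 and a formal plus charge on O8. N3-C9 rises to a double bond, and that is the imine end of the chain. C1-C9 drops to a single bond. C7-C1 rises to a double bond, and C7, cut from C6, is the ketene carbon at the other end of the chain. In this class one molecule becomes two; energies, geometries and harmonic frequencies alike come from B3LYP-D3(BJ)/def2-SVP, gas phase; both reaction energies are differences between the separate, relaxed molecules of the two sides, product side less reactant side. For this step the calculation gives a reaction energy of 42.1 kcal/mol in electronic energy and of 37.0 kcal/mol with zero-point energy: its correction is -5.1 kcal/mol. The correction is a change in zero-point energy, the energy that every vibration keeps even at absolute zero: where one molecule splits, some of its vibrations turn into translation and rotation of the two parts, which takes from the product side's zero-point energy. Over 8,144 computed steps of every class in which one molecule becomes two (up to 24 non-hydrogen atoms), the corrections have their median at -3.8 kcal/mol; -5.0 kcal/mol to -2.4 kcal/mol holds four in five; a step of an unknown class can go by this: take 3.8 kcal/mol off its electronic reaction energy, give or take 1.4 kcal/mol. In this class by itself 226 steps are counted: a median correction of -4.8 kcal/mol, with four in five from -5.1 kcal/mol to -4.6 kcal/mol; this step lies at the lower end of that range. On a further step of the class the estimate of the reaction energy with zero-point energy is its electronic reaction energy less 4.8 kcal/mol, give or take 0.3 kcal/mol, as far as that range reaches from the median; neither margin says how accurate a reaction energy is at this level: each measures the spread of the correction. For this step the count of molecules alone leads to 38.3 kcal/mol, the calculation to 37.0 kcal/mol: a gap of 1.3 kcal/mol, inside the count's margin of 1.4 kcal/mol. With the class's median instead, 42.1 kcal/mol less 4.8 kcal/mol makes 37.3 kcal/mol, 0.3 kcal/mol away from the computed 37.0 kcal/mol, inside the class's margin of 0.3 kcal/mol; here the class's rule comes nearer. With the geometries unchanged, a better level, ωB97M-V/def2-TZVP, gives this step an electronic reaction energy of +31.1 kcal/mol.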